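Between `C=C/[CH:7]=[N+:3](\C)[CH2-:2]` and `N#CC[CH:4]=[CH2:1]`, two carbon-carbon bonds have to be made, and two double bonds give way. C7-N3 drops to a single bond, and C1-C4 drops to a single bond. The new bonds run from the two outer atoms of the chain C7, N3, C2 to the two alkene carbons, C1 and C4, and they close a ring of five atoms that contains N3. C7 carries the vinyl group and C4 the cyanomethyl group, while C2 and C1 are methylene ends. The methyl group stays on N3.

The two alkene carbons can be paired with the chain in two ways. In one pairing, drawn as `C=C/[CH:7]=[N+:3](\C)[CH2-:2].N#CC[CH:4]=[CH2:1]>>C=C[C@@H:7]1[N:3](C)[CH2:2][C@@H:4](CC#N)[CH2:1]1`, C7-C1 forms and C2-C4 forms: the substituted carbons C7 and C4 end up apart, with C1 between them in the ring. In the other pairing, drawn as `C=C/[CH:7]=[N+:3](\C)[CH2-:2].N#CC[CH:4]=[CH2:1]>>C=C[C@@H:7]1[N:3](C)[CH2:2][CH2:1][C@@H:4]1CC#N`, C7-C4 forms and C2-C1 forms: the substituted carbons end up bonded. Each pairing comes in an endo and an exo form, with the cyanomethyl group as the reference, and this gives four names. The exo substituted carbons apart path leads to `C=C[C@H]1C[C@H](CC#N)CN1C`, the endo substituted carbons apart path to `C=C[C@H]1C[C@@H](CC#N)CN1C`, the endo substituted carbons bonded path to `C=C[C@H]1[C@@H](CC#N)CCN1C`, and the exo substituted carbons bonded path to `C=C[C@H]1[C@H](CC#N)CCN1C`. How high is the barrier on each path? Does the gap between paths go with the pairing of the atoms, or with the endo and exo forms?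

On all four paths the reacting atoms form a ring of five atoms at the transition state. Charges are IAO charges and bond orders are Wiberg bond orders in the IAO basis, at B3LYP-D3(BJ)/def2-SVP. How far have the two forming bonds come on each path? On average the two forming bonds stand at 24% of their change in bond order at the transition state of the exo substituted carbons apart path. For the individual bonds of that path, at the transition state of the exo substituted carbons apart path, C2-C4 and C7-C1 are about equally far along. For the endo form of this pairing, on average the two forming bonds stand at 25% of their change in bond order at the transition state of the endo substituted carbons apart path. In the other pairing, on average the two forming bonds stand at 26% of their change in bond order at the transition state of the endo substituted carbons bonded path. With its exo form, on average the two forming bonds stand at 23% of their change in bond order at the transition state of the exo substituted carbons bonded path.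

What do the atoms of one forming bond carry at that point? For C2-C4, the optimised structure has -0.28 e on C2 at the transition state of the exo substituted carbons apart path and -0.16 e on C4. For C2-C1, in the other pairing, it has -0.24 e on C2 at the transition state of the endo substituted carbons bonded path and -0.30 e on C1.

Energies enter here. The setting, unless another is named: electronic energy, ωB97M-V/def2-TZVP//B3LYP-D3(BJ)/def2-SVP, the gas phase, with a barrier measured from the separated molecules. The calculation comes to a barrier on the exo substituted carbons apart path of -2.5 kcal/mol in electronic energy above the separated molecules at ωB97M-V/def2-TZVP//B3LYP-D3(BJ)/def2-SVP in the gas phase. Beside this stands a barrier on the endo substituted carbons apart path of -2.0 kcal/mol in electronic energy above the separated molecules at ωB97M-V/def2-TZVP//B3LYP-D3(BJ)/def2-SVP in the gas phase. For the other pairing there is a barrier on the endo substituted carbons bonded path of -3.4 kcal/mol in electronic energy above the separated molecules at ωB97M-V/def2-TZVP//B3LYP-D3(BJ)/def2-SVP in the gas phase. Its exo form comes to a barrier on the exo substituted carbons bonded path of -4.1 kcal/mol in electronic energy above the separated molecules at ωB97M-V/def2-TZVP//B3LYP-D3(BJ)/def2-SVP in the gas phase. The four barriers span a range of 2.1 kcal/mol between the lowest and the highest value of the barrier in electronic energy above the separated molecules at ωB97M-V/def2-TZVP//B3LYP-D3(BJ)/def2-SVP in the gas phase in the series.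

Now the two bonded paths, side by side. The barrier in electronic energy above the separated molecules at ωB97M-V/def2-TZVP//B3LYP-D3(BJ)/def2-SVP in the gas phase of the exo substituted carbons bonded path and that of the endo substituted carbons bonded path lie 0.7 kcal/mol apart, which counts as about the same. On that pair, the exo substituted carbons bonded path and the endo substituted carbons bonded path lie too close to name a winner. Within the exo forms, the barrier in electronic energy above the separated molecules at ωB97M-V/def2-TZVP//B3LYP-D3(BJ)/def2-SVP in the gas phase on the exo substituted carbons bonded path, -4.1 kcal/mol, is lower than that on the exo substituted carbons apart path, -2.5 kcal/mol. Within the endo forms, the barrier in electronic energy above the separated molecules at ωB97M-V/def2-TZVP//B3LYP-D3(BJ)/def2-SVP in the gas phase on the endo substituted carbons apart path, -2.0 kcal/mol, is higher than that on the endo substituted carbons bonded path, -3.4 kcal/mol. Between the two apart paths, the barrier in electronic energy above the separated molecules at ωB97M-V/def2-TZVP//B3LYP-D3(BJ)/def2-SVP in the gas phase on the endo substituted carbons apart path, -2.0 kcal/mol, and that on the exo substituted carbons apart path, -2.5 kcal/mol, are about the same.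

Where do the transition states stand along their paths? The transition state is early in all four paths. And how evenly do the two forming bonds come along? In rising order of the synchronicity at the transition state: the endo substituted carbons bonded path, 0.79, and the exo substituted carbons bonded path, 0.83, about the same; the endo substituted carbons apart path, 0.90, and the exo substituted carbons apart path, 0.94, about the same.

Last, the four products. The calculation has a reaction energy of -71.0 kcal/mol in electronic energy between the separate, relaxed molecules of the two sides at ωB97M-V/def2-TZVP//B3LYP-D3(BJ)/def2-SVP in the gas phase on the exo substituted carbons apart path. Next comes a reaction energy of -71.9 kcal/mol in electronic energy between the separate, relaxed molecules of the two sides at ωB97M-V/def2-TZVP//B3LYP-D3(BJ)/def2-SVP in the gas phase on the endo substituted carbons apart path. For the other pairing there stands a reaction energy of -70.7 kcal/mol in electronic energy between the separate, relaxed molecules of the two sides at ωB97M-V/def2-TZVP//B3LYP-D3(BJ)/def2-SVP in the gas phase on the endo substituted carbons bonded path. Its exo form has a reaction energy of -72.2 kcal/mol in electronic energy between the separate, relaxed molecules of the two sides at ωB97M-V/def2-TZVP//B3LYP-D3(BJ)/def2-SVP in the gas phase on the exo substituted carbons bonded path.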